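Bonds to make in `COC(=O)[C:8]1=[CH:5]C[CH:7]=[CH:4]1.CC(=O)OC[CH:3]=[O:2]>>COC(=O)[C:8]1=[CH:4][C@@H:7]2C[C@H:5]1[C@@H:3](COC(C)=O)[O:2]2`: C5-C3 and C7-O2. C3-O2 drops to a single bond, and so do C5-C8 and C4-C7, while C8-C4 rises to a double bond. The ester group stays on C8, the acetoxymethyl group stays on C3, and the methylene carbon between C5 and C7 ends up as the one-atom bridge of the bicycle. The step drawn here, read from left to right, is a hetero-Diels-Alder reaction of a diene with a heterodienophile. The saddle point in these notes is the exo one.

Things to pin down for later: how high is the barrier, what happens to that number from one kind of energy to the next, and from where is it counted?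

The level is ωB97M-V/def2-TZVP//B3LYP-D3(BJ)/def2-SVP in the gas phase, the energies are given in electronic energy and a barrier is counted from the separated molecules, unless something else is named. The calculation gives a 20.1 kcal/mol barrier in electronic energy above the separated molecules at ωB97M-V/def2-TZVP//B3LYP-D3(BJ)/def2-SVP in the gas phase. With zero-point energy included, the step has a 22.6 kcal/mol barrier in electronic energy with zero-point energy above the separated molecules at ωB97M-V/def2-TZVP//B3LYP-D3(BJ)/def2-SVP in the gas phase.

The enthalpy of activation is the heat needed at constant pressure to take the starting molecules to the transition state. Its value here is a 21.7 kcal/mol barrier in enthalpy above the separated molecules at ωB97M-V/def2-TZVP//B3LYP-D3(BJ)/def2-SVP in the gas phase.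

Free energy comes next, with a 36.6 kcal/mol barrier in free energy (harmonic, 1 atm) above the separated molecules at ωB97M-V/def2-TZVP//B3LYP-D3(BJ)/def2-SVP in the gas phase. Handling the low modes differently gives a 37.4 kcal/mol barrier in free energy (low modes after Grimme, 1 atm) above the separated molecules at ωB97M-V/def2-TZVP//B3LYP-D3(BJ)/def2-SVP in the gas phase. Now the standard state: the harmonic treatment has a 34.7 kcal/mol barrier in free energy (harmonic, 1 M) above the separated molecules at ωB97M-V/def2-TZVP//B3LYP-D3(BJ)/def2-SVP in the gas phase, and the low-mode treatment has a 35.5 kcal/mol barrier in free energy (low modes after Grimme, 1 M) above the separated molecules at ωB97M-V/def2-TZVP//B3LYP-D3(BJ)/def2-SVP in the gas phase.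

Up to here every number starts from the separated molecules. The two partners also form a complex, and that minimum is a second zero. How high is the saddle point above it? Electronic energy gives a 25.9 kcal/mol barrier in electronic energy above the complex of the two partners at ωB97M-V/def2-TZVP//B3LYP-D3(BJ)/def2-SVP in the gas phase. With the same low-mode treatment and standard state, free energy gives a 29.0 kcal/mol barrier in free energy (low modes after Grimme, 1 M) above the complex of the two partners at ωB97M-V/def2-TZVP//B3LYP-D3(BJ)/def2-SVP in the gas phase.

How far apart do the two zeros lie at the geometry level? Counted from the complex of the two partners the barrier in electronic energy at B3LYP-D3(BJ)/def2-SVP in the gas phase is 9.7 kcal/mol higher than counted from the separated molecules. One caution: in a basis of this size each partner borrows the other's basis functions once the two are close, which lowers the complex and the transition state by a few kcal/mol against the separated molecules (basis-set superposition).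

Where does the step lead? The path ends with a -7.8 kcal/mol reaction energy in electronic energy between the minima at the two ends of the path at ωB97M-V/def2-TZVP//B3LYP-D3(BJ)/def2-SVP in the gas phase. The geometry level has a -2.1 kcal/mol reaction energy in electronic energy between the minima at the two ends of the path at B3LYP-D3(BJ)/def2-SVP in the gas phase.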